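`c1ccc(Oc2nccc(-c3n[nH]nn3)c2)cc1COc1c(C(F)(F)F)[c:2](c(cc1)C(C)=O)[O-:3].[CH3:6][Br:7]`

The bonds at stake are O3-C6, which forms, and C6-Br7, which breaks, in this step: `c1ccc(Oc2nccc(-c3n[nH]nn3)c2)cc1COc1c(C(F)(F)F)[c:2](c(cc1)C(C)=O)[O-:3].[CH3:6][Br:7]>>c1c(C(C)=O)[c:2](c(c(OCc2cc(Oc3cc(-c4n[nH]nn4)ccn3)ccc2)c1)C(F)(F)F)[O:3][CH3:6].[Br-:7]`. The drawing shows an SN2 attack on an alkyl halide by an aryloxide.

O3 belongs to the substrate, where it carries the formal negative charge and stands on the ring carbon C2. The two ring neighbours of C2 bear the acetyl group and the trifluoromethyl group. C6 and Br7 make up the bromomethane, and C6 has three hydrogens besides Br7. The drawing says which atoms change partners and nothing on how far apart they stand at the saddle point or how far each bond has changed there. Each of these has to be asked separately.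

What is the length of the carbon-bromine bond in the reactant? The calculation finds a C6-Br7 distance of 1.97 Å at the reactant end. How close do O3 and C6 stand at the transition state, and what has become of C6-Br7? The optimised structure has 2.01 Å for O3-C6 and 2.38 Å for C6-Br7 at the saddle. What of the product side, where O3-C6 is a finished bond? There the calculation places O3-C6 at 1.44 Å at the product end.

Lengths alone leave open how much bonding remains. Throughout, bond orders (Wiberg) and charges were taken from GFN2-xTB. At the transition state, what are the bond orders of the two changing bonds? The saddle point carries an O3-C6 bond order of 0.31 in the transition state and a C6-Br7 bond order of 0.57. And the bond from the ring to the reacting oxygen? Computed for that bond is a C2-O3 bond order of 1.36.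

Which partner gives electrons? The substrate has given up charge at the saddle point, and the bromomethane has taken up charge at the transition state.

Now the height of the step: barriers start from the complex of the two partners, in gas-phase free energy (298 K, 1 atm, low modes after Grimme), unless said otherwise. The neural network potential OrbMol v2 provided geometries and energies. The step faces a 14.2 kcal/mol barrier. The path was followed from one starting conformer. The potential aims to copy ωB97M-V in def2-TZVPD.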